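`[N-:9]=[N+:6]=[O:2].COB(OC)[CH:7]=[CH2:3]>>COB(OC)[C@@H:7]1[N:9]=[N:6][O:2][CH2:3]1`

`[N-:9]=[N+:6]=[O:2].C1CC1[CH:7]=[CH2:3]>>C1CC1[C@@H:7]1[N:9]=[N:6][O:2][CH2:3]1`

Each of the two reactions drawn here, read from left to right, is a 1,3-dipolar cycloaddition of nitrous oxide to an alkene.

What stays the same in both reactions is the nitrous oxide and the methylene end of the alkene. Nitrous oxide is a chain of three atoms, N9, N6 and O2, drawn with a negative formal charge on N9 and a positive one on N6. The alkene has a double bond between C3 and C7, with C3 a bare methylene end and C7 carrying one hydrogen and the group. In both reactions O2-C3 forms and N9-C7 forms, and no bond is drawn as breaking. O2-N6 drops to a single bond, and C3-C7 drops to a single bond. N9-N6 is drawn double on both sides. The one group that is changed sits directly on C7, an atom that gains a bond. In the dimethoxyboryl member it is a boron carrying two methoxy groups, joined to C7 through the boron. In the cyclopropyl member it is a ring of three carbons, joined to C7 through one ring carbon. Each product is a neutral ring of five atoms, running C7, C3, O2, N6, N9 and back to C7, with the group on C7.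

Two barriers that lie 1.0 kcal/mol or less apart count as too close to call; each structure is the one optimised in the gas phase, and the solvent model is laid on it by a single point; both members' barriers are counted from the separated molecules; electronic energy and the level B3LYP-D3(BJ)/def2-SVP hold for every barrier here. The barriers in the gas phase are 20.1 kcal/mol for the dimethoxyboryl member and 24.8 kcal/mol for the cyclopropyl member: the dimethoxyboryl member has the lower one, by 4.7 kcal/mol. In a conductor-like polarizable continuum model of toluene the calculation gives 20.8 kcal/mol for the dimethoxyboryl member and 24.9 kcal/mol for the cyclopropyl member; between the two lies a gap of 4.1 kcal/mol, the dimethoxyboryl member being the lower. Set against the gas phase, the conductor-like model of toluene moves the dimethoxyboryl member's barrier by +0.7 kcal/mol and the cyclopropyl member's by +0.1 kcal/mol; with its sign, as the cyclopropyl member's barrier less the dimethoxyboryl member's, the gap reads +4.7 kcal/mol and then +4.1 kcal/mol: a move of 0.6 kcal/mol. Over 107 counted pairs, made of 124 reactions of this class, barriers move by 0.2 kcal/mol in the median, gaps by 0.3 kcal/mol, each taken without its sign; in eight of ten pairs the gap moves by 0.6 kcal/mol at most; 56 of the pairs have a gap that is called in the gas phase: in the conductor-like model of toluene the order is kept in 54 of these, turned round in none and too close to call in 2; the count holds this pair too. Turning to a further pair of the class, carry the gap over from the gas phase to the conductor-like model of toluene unchanged and allow 0.6 kcal/mol, which covers eight cases of ten; a barrier by itself moves by 0.2 kcal/mol in the median, no further than a gap (0.3 kcal/mol); how true the continuum model is lies outside these numbers. Worked on this pair: a move of 0.6 kcal/mol, within the 0.6 kcal/mol that eight of ten keep; the order of the two holds, with the dimethoxyboryl member the lower in the gas phase as in the conductor-like model of toluene.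

How often such an estimate holds was counted on some computed cases of the class; for further cases it may hold less often.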